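Notes to self, for rereading. Start at the reactant end of the path, with every bond as drawn: `CCC[N+:3]([BH-:1](C)C)=[CH2:2]>>CCC[N:3]([B:1](C)C)[CH3:2]`. The step drawn here, read from left to right, is a hydride shift from boron to carbon in the Lewis adduct of a borane and an imine. The step starts from the Lewis adduct of the borane and the imine, and the B-N bond stays; the saddle point and the path are computed here for that adduct alone, in the gas phase.

Read the left side atom by atom. N3 carries the propyl chain, a double bond to the methylene end C2, and a single bond to B1, and it has the formal plus charge. B1 has the formal minus charge and four substituents: two methyl groups, N3 and H1. Now the right side. C2 has become a methyl group on N3, with the former H1 as its third hydrogen. B1 has three substituents, the two methyl groups and N3, and neither B1 nor N3 has a formal charge any more. The propyl chain and the two methyl groups on B1 appear unchanged on both sides.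

So the drawing asks for this: H1-C2 forms and B1-H1 breaks, and C2-N3 drops to a single bond in the same step. B1-N3 is drawn as a single bond on both sides. H1 is the atom that changes partner, from B1 to C2, and both of those atoms are attached to N3.

What follows is electronic energy at B3LYP-D3(BJ)/def2-SVP in the gas phase, with each barrier counted from the minimum at the reactant end of the path, wherever nothing else is named. By bond order is meant the Wiberg bond order in the IAO basis.

Look at H1 and its two partners, B1 and C2: 2% of the way along the stretch of the path in which the bonds change, the electronic energy at B3LYP-D3(BJ)/def2-SVP in the gas phase lies 24.9 kcal/mol above the minimum at the reactant end of the path; H1-C2 measures 2.15 Å (bond order 0.04), B1-H1 measures 1.24 Å (0.87).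

How high is the barrier to getting H1 from B1 over to C2? The calculation gives a barrier of 26.3 kcal/mol at B3LYP-D3(BJ)/def2-SVP in the gas phase, in electronic energy, above the minimum at the reactant end of the path. Beside it stands a barrier of 25.6 kcal/mol at ωB97M-V/def2-TZVP//B3LYP-D3(BJ)/def2-SVP in the gas phase, in electronic energy, above the minimum at the reactant end of the path.

Where on the path does the transition state lie? The transition state comes at 22% of the stretch of the path in which the bonds change. And how long are H1-C2 and B1-H1 at that spot, and what bond orders do they carry? 22% of the way along the stretch of the path in which the bonds change, the electronic energy at B3LYP-D3(BJ)/def2-SVP in the gas phase lies 26.3 kcal/mol above the minimum at the reactant end of the path; H1-C2 measures 1.93 Å (bond order 0.11), B1-H1 measures 1.27 Å (0.76).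

Does this transition state count as early or late? Early or late is judged here by the bond orders: on average the two forming and breaking bonds have come 15% of their way at the transition state (early under 40%, late over 60%), which makes it early; the place on the way, in per cent of the stretch, is a second measure. The path has a single stage.

Take H1-C2 and B1-H1 once more: 99% of the way along the stretch of the path in which the bonds change, the electronic energy at B3LYP-D3(BJ)/def2-SVP in the gas phase lies 7.1 kcal/mol below the minimum at the reactant end of the path; H1-C2 measures 1.12 Å (bond order 0.89), B1-H1 measures 2.01 Å (0.04).

The point at 99% of that stretch is not the path's end: its energy stands 29.6 kcal/mol above the minimum at the product end of the path. The step as a whole has a reaction energy of -36.7 kcal/mol at B3LYP-D3(BJ)/def2-SVP in the gas phase, in electronic energy, between the minima at the two ends of the path.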